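From the drawing alone the forecaster could see the atoms, their connections and the bonds that change, but it could see no energy, no distance and no charge. The reaction as drawn is `C=C/[CH:2]=[N+:1](/C)[CH2-:7].C1CC1[C:8]#[CH:3]>>C=C[C@H:2]1[N:1](C)[CH2:7][CH:3]=[C:8]1C1CC1`. As drawn, from left to right, this step is a 1,3-dipolar cycloaddition of an azomethine ylide to an alkyne. Partner A is `C=C/[CH:2]=[N+:1](\[CH2-:7])C`, which bears N1, C2 and C7, and partner B is `[CH:3]#[C:8]C1CC1`, which bears C3 and C8.

In partner A, N1 carries a methyl group and the formal positive charge, and it stands between the two carbon ends. C2 is double-bonded to N1 and bears a vinyl group, whereas C7 is an unsubstituted methylene end with the formal negative charge. In partner B, C8 bears the cyclopropyl group and C3 bears a hydrogen, with a triple bond between these two carbons. Two bonds form, C2-C8 and C7-C3, and they close a ring of five atoms: N1, C2, C8, C3 and C7. In the product C2-N1 drops to a single bond, and C8-C3 is the double bond of the new ring.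

The forecaster pictured C7 and C3 meeting as the two open atoms and C2 and C8 meeting as the two substituted atoms. It reasoned that C7 should be the most nucleophilic end of the dipole and that C3 should be the most electrophilic alkyne carbon, though it was probably mistaken about C3, which the donor cyclopropyl group makes the more electron-rich end of the alkyne. It expected C7-C3 to be the shorter of the two forming bonds at the transition state. The forecaster thought C2-C8 would stay long, because the vinyl and cyclopropyl groups would get in each other's way and because C2 would have less charge to give. The forecaster judged the ylide a reactive dipole and the alkyne only mildly activated by its cyclopropyl group, so it expected a barrier that should be low but not negligible. The forecaster concluded that so strongly exothermic a ring closure would pass through an early, reactant-like transition state.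

The calculation locates a saddle point with a single imaginary frequency of 324i cm-1. The path has a single stage. C2-C8 makes up 24% of the stretching of the two forming bonds in the imaginary mode, and C7-C3 makes up 76% of the stretching of the two forming bonds in the imaginary mode. How far apart are the reacting carbons at the saddle point? At the vinyl-bearing end the optimised structure has a C2-C8 distance of 2.68 Å at the transition state. The forecast of 2.50 Å for C2-C8 came out 0.18 Å too short. The methylene end of the dipole shows a C7-C3 distance of 2.29 Å. The forecast of 2.20 Å for C7-C3 came out 0.09 Å too short, which counts as a hit. The finished ring has a C2-C8 distance of 1.52 Å at the product end of the path and a C7-C3 distance of 1.50 Å.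

How much bonding has arrived at the saddle point? The charges are IAO charges and the bond orders are of Wiberg's kind, in the IAO basis, at B3LYP-D3(BJ)/def2-SVP. The two new contacts carry a bond order of 0.15 for C2-C8 at the transition state and a bond order of 0.28 for C7-C3. The bonds already present in the partners show a bond order of 1.28 for C2-N1, a bond order of 1.32 for N1-C7 and a bond order of 2.57 for C8-C3. C2-C8 has made 15% of its change in bond order, and C7-C3 has made 26% of its change in bond order. On average the two forming bonds stand at 21% of their change in bond order. The blind forecast that the transition state would be early holds: this is an early transition state.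

Energies come next. What follows is enthalpy at ωB97X-D/def2-TZVP on geometries from B3LYP-D3(BJ)/def2-SVP in the gas phase, with each barrier counted from the complex of the two partners, wherever nothing else is named. The frontier orbitals of the two partners open this part of the account. Partner A has the HOMO of partner A at -4.2 eV at B3LYP-D3(BJ)/def2-SVP and the LUMO of partner A at -0.9 eV at B3LYP-D3(BJ)/def2-SVP. Partner B has the HOMO of partner B at -6.8 eV at B3LYP-D3(BJ)/def2-SVP and the LUMO of partner B at 0.9 eV at B3LYP-D3(BJ)/def2-SVP. Which pairing of these orbitals lies closer? The gap from the HOMO of partner A to the LUMO of partner B at B3LYP-D3(BJ)/def2-SVP, 5.1 eV, is smaller than the gap from the HOMO of partner B to the LUMO of partner A at B3LYP-D3(BJ)/def2-SVP, 5.9 eV.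

What does it cost to bring the two partners into their saddle-point shapes? The electronic distortion energy of partner B at B3LYP-D3(BJ)/def2-SVP in the gas phase, 6.8 kcal/mol, is larger than that of partner A, 5.7 kcal/mol. Opposite that cost stands an electronic interaction energy of -13.7 kcal/mol between the two distorted partners at the transition state at B3LYP-D3(BJ)/def2-SVP in the gas phase. The ring closure as a whole comes with a reaction energy of -72.5 kcal/mol in enthalpy between the minima at the two ends of the path at ωB97X-D/def2-TZVP//B3LYP-D3(BJ)/def2-SVP in the gas phase. How high is the pass itself? The barrier in enthalpy above the complex of the two partners in the gas phase, always with the saddle point and the minima on both sides as optimised at B3LYP-D3(BJ)/def2-SVP, comes to 5.2 kcal/mol at B3LYP-D3(BJ)/def2-SVP, 7.2 kcal/mol at M06-2X/6-311+G(d,p), 4.9 kcal/mol at PBE0-D3(BJ)/def2-TZVP, 6.9 kcal/mol at ωB97M-V/def2-TZVP and 8.4 kcal/mol at ωB97X-D/def2-TZVP. The blind forecast of 10.0 kcal/mol for the barrier in enthalpy above the complex of the two partners at ωB97X-D/def2-TZVP//B3LYP-D3(BJ)/def2-SVP in the gas phase came out 1.6 kcal/mol too high, which counts as a hit.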